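Two bonds have to be made in `COC(=O)[C:5]#[N+:6][N-:9]C.c1csc([C:3]#[CH:7])c1>>COC(=O)[c:5]1[n:6][n:9](C)[cH:7][c:3]1-c1cccs1`: C5-C3 and N9-C7. Nothing in the drawing has to be cut apart. C5 starts out triply bonded to N6, and C3 triply bonded to C7. N6 carries the formal positive charge, while N9 carries the formal negative charge and a methyl group. The ester group stands on C5, the thiophene ring on C3. With C5-C3 and N9-C7 in place, the atoms C5, N6, N9, C7 and C3 make up a ring of five atoms.

The step drawn here, read from left to right, is a 1,3-dipolar cycloaddition of a nitrile imine to an alkyne.

What has to be known about this step? How high is its saddle point above the starting molecules? And is that height one number, or does it depend on which energy is quoted? Before any figure can mean anything, its terms have to be fixed. What follows is electronic energy at ωB97M-V/def2-TZVP on geometries from B3LYP-D3(BJ)/def2-SVP in the gas phase, with each barrier counted from the separated molecules, wherever nothing else is named.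

In those terms the saddle point presents a barrier of 8.5 kcal/mol above the separated molecules, in electronic energy at ωB97M-V/def2-TZVP//B3LYP-D3(BJ)/def2-SVP in the gas phase. That figure is a bare electronic energy, and a sceptic asks what happens to it as each further term is brought in. What changes once zero-point energy is counted? The saddle point then shows a barrier of 8.9 kcal/mol above the separated molecules, in electronic energy with zero-point energy at ωB97M-V/def2-TZVP//B3LYP-D3(BJ)/def2-SVP in the gas phase. Going from electronic energy to electronic energy with zero-point energy at B3LYP-D3(BJ)/def2-SVP in the gas phase moves the barrier, counted from the separated molecules, by 0.4 kcal/mol: the two values count as about the same.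

Enthalpy is the next thing to check. The calculation reaches a barrier of 8.7 kcal/mol above the separated molecules, in enthalpy at ωB97M-V/def2-TZVP//B3LYP-D3(BJ)/def2-SVP in the gas phase.

What remains to be asked is which barrier enters a rate. That quantity of activation is the work of bringing the reactants to the saddle point at a stated temperature and standard state, with the thermal population of all their motions counted. Here the step faces a barrier of 21.4 kcal/mol above the separated molecules, in free energy (harmonic, 1 atm) at ωB97M-V/def2-TZVP//B3LYP-D3(BJ)/def2-SVP in the gas phase. Going from electronic energy to free energy (harmonic, 1 atm) at B3LYP-D3(BJ)/def2-SVP in the gas phase raises the barrier, counted from the separated molecules, by 12.9 kcal/mol.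

Two choices remain open at this point, and each has to be tested. Can the treatment of the low modes be left aside? Next comes a barrier of 22.6 kcal/mol above the separated molecules, in free energy (low modes after Grimme, 1 atm) at ωB97M-V/def2-TZVP//B3LYP-D3(BJ)/def2-SVP in the gas phase. Does the standard state count as well? The harmonic treatment yields a barrier of 19.5 kcal/mol above the separated molecules, in free energy (harmonic, 1 M) at ωB97M-V/def2-TZVP//B3LYP-D3(BJ)/def2-SVP in the gas phase. The low-mode treatment yields a barrier of 20.8 kcal/mol above the separated molecules, in free energy (low modes after Grimme, 1 M) at ωB97M-V/def2-TZVP//B3LYP-D3(BJ)/def2-SVP in the gas phase.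

Where does the step lead, once the ring has closed? The path ends with a -105.5 kcal/mol reaction energy between the minima at the two ends of the path, in electronic energy at ωB97M-V/def2-TZVP//B3LYP-D3(BJ)/def2-SVP in the gas phase. The calculation also finds a -101.1 kcal/mol reaction energy between the minima at the two ends of the path, in electronic energy at B3LYP-D3(BJ)/def2-SVP in the gas phase.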